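Let us take a ring closure today, and you begin, as always, by reading the drawing. The starting material is `C=C(/[C:2](O)=[C:9](\C)O)[NH:1]C`. Find the three labelled atoms. N1 is an amine nitrogen that bears a methyl group and one hydrogen, and it is attached to a carbon that carries a terminal methylene group. That same carbon is bonded to C2. C2 carries a hydroxyl group and is drawn with a double bond to C9. C9 in turn carries a methyl group and a hydroxyl group of its own.

Now the product, `C=C1[C-:2](O)[C@:9](C)(O)[N@@H+:1]1C`. What is new? N1-C9 forms, and with it a ring closes. Count the ring atoms: N1, the carbon with the methylene group, C2 and C9, four in all. The reacting atoms at the transition state make up a ring of four atoms as well. Look at the formal charges too. N1 now has four bonds and is drawn with a positive charge, while C2 is drawn with a negative charge. C2-C9 drops to a single bond in the drawing. C9 has become a stereocentre with four different neighbours: methyl, hydroxyl, N1 and C2.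

So you have questions to carry along the path. How high is the climb? Where on the path does the transition state lie? Does the change of the bonds come in one go or in separate phases? And how long is N1-C9 at either end of the stretch in which the bonds change?

Two conventions are needed for that. On the bonds, bond orders are Wiberg bond orders in the IAO basis. On the energies, what follows is electronic energy at B3LYP-D3(BJ)/def2-SVP in the gas phase wherever nothing else is named, with each barrier counted from the minimum at the reactant end of the path.

Start at the reactant end and look at the gap between nitrogen and carbon. The calculation finds that 2% into the stretch of the path in which the bonds change, the electronic energy at B3LYP-D3(BJ)/def2-SVP in the gas phase stands at 32.1 kcal/mol above the minimum at the reactant end of the path; N1-C9 is 2.44 Å long (bond order 0.05).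

How is the change distributed from here? According to the calculation, along the path the bonds change in one stage. You may then ask where the new bond has its midpoint. The calculation finds that N1-C9 reaches half of its change at 62% of the stretch of the path in which the bonds change.

Where does the top of the path stand? In the calculation, the transition state lies at 74% of that stretch. Put as a verdict, judged by how far the bond changes have come, the transition state is late.

And how high is that top? The calculation gives a 56.2 kcal/mol barrier in electronic energy above the minimum at the reactant end of the path at B3LYP-D3(BJ)/def2-SVP in the gas phase. With the second method on the same geometries, it gives a 55.3 kcal/mol barrier in electronic energy above the minimum at the reactant end of the path at ωB97M-V/def2-TZVP//B3LYP-D3(BJ)/def2-SVP in the gas phase.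

One place remains, beyond the top, at the product end of the stretch. Look once again at nitrogen and carbon, now as ring neighbours, and at the energy that goes with them. The calculation finds that 98% into the stretch of the path in which the bonds change, the electronic energy at B3LYP-D3(BJ)/def2-SVP in the gas phase stands at 54.3 kcal/mol above the minimum at the reactant end of the path; N1-C9 is 1.65 Å long (bond order 0.74).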